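All the forecaster could see was the drawing of the step and the list of bonds that change; it could see no computed number, no energy and no geometry of the transition state. The step on the page is `[CH:2]#[N+:8][CH2-:4].CC(=O)OCC[C:6]#[CH:3]>>CC(=O)OCC[C:6]1=[CH:3][CH2:4][N:8]=[CH:2]1`. As drawn, from left to right, this step is a 1,3-dipolar cycloaddition of a nitrile ylide to an alkyne. Partner A is `[CH:2]#[N+:8][CH2-:4]`, which bears C2, C4 and N8, and partner B is `[CH:3]#[C:6]CCOC(C)=O`, which bears C3 and C6.

Take the drawing the way a chemist reads any scheme. Partner A is a three-atom chain. N8 stands in the middle with a formal positive charge, C2 is tied to it by a triple bond and carries one hydrogen, and C4 is a methylene end with a formal negative charge. Partner B has a triple bond between C6 and C3. C3 carries a hydrogen, and C6 carries a two-carbon chain that ends in the acetate ester group. Two bonds form, C2-C6 and C4-C3. The product has a five-membered ring with one nitrogen in it. C6-C3 and C2-N8 are drawn double in that product, and the ester chain comes through untouched.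

The forecaster reasoned that partner A should be a very reactive dipole, with a high-lying filled orbital sitting mainly on C4, but was probably mistaken in placing it there, as in this nitrile ylide that orbital is usually held to be largest on C2. It assumed that the ester group would have little electronic effect at that distance. The forecaster expected C4 to attack the terminal carbon C3. C2 should reach C6 with a longer and more tentative contact. The forecaster pictured C4-C3 as the shorter of the two contacts at the transition state. The forecaster reasoned that a strongly exothermic closure should mean an early transition state. Both forming bonds should then still be long. The forecaster argued that the electronic climb should be small. It reasoned that the free-energy barrier should come mainly from the loss of freedom when two molecules combine.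

Now for the calculation. Its saddle point has a single imaginary frequency of 413i cm-1, and along the path the bonds change in one stage. Bond distances come next. The optimised structure shows C2-C6 measuring 2.45 Å at the transition state. The forecast of 2.55 Å for C2-C6 was 0.10 Å too long, which counts as a hit. At the other pair of atoms the computed structure has C4-C3 measuring 2.44 Å. The forecast of 2.25 Å for C4-C3 was 0.19 Å too short. For a ruler to hold against these, the finished ring has C2-C6 measuring 1.48 Å at the product end of the path and C4-C3 measuring 1.50 Å.

What does it cost to get to that saddle point? Barriers are counted from the separated molecules; unless something else is named they are given in free energy (low modes after Grimme, 1 M), in the gas phase, at ωB97X-D/def2-TZVP//B3LYP-D3(BJ)/def2-SVP. For the two partners in their saddle-point shapes, the 10.3 kcal/mol of electronic energy to distort partner A, the 6.9 kcal/mol of electronic energy to distort partner B and the electronic interaction energy of -10.3 kcal/mol between them add up to the barrier of 6.9 kcal/mol in electronic energy above the separated molecules at B3LYP-D3(BJ)/def2-SVP in the gas phase. The electronic distortion energy of partner B at B3LYP-D3(BJ)/def2-SVP in the gas phase, 6.9 kcal/mol, is smaller than that of partner A, 10.3 kcal/mol. Counted as free energy, the step has to clear a barrier of 21.8 kcal/mol in free energy (low modes after Grimme, 1 M) above the separated molecules at ωB97X-D/def2-TZVP//B3LYP-D3(BJ)/def2-SVP in the gas phase. The blind forecast of 21.0 kcal/mol for the barrier in free energy (low modes after Grimme, 1 M) above the separated molecules at ωB97X-D/def2-TZVP//B3LYP-D3(BJ)/def2-SVP in the gas phase was 0.8 kcal/mol too low, which counts as a hit. Over the whole step the calculation has a -76.7 kcal/mol reaction energy in free energy (low modes after Grimme, 1 M) between the separate, relaxed molecules of the two sides at ωB97X-D/def2-TZVP//B3LYP-D3(BJ)/def2-SVP in the gas phase. On the orbital side, the gap from the HOMO of partner A to the LUMO of partner B at B3LYP-D3(BJ)/def2-SVP, 5.9 eV, is smaller than the gap from the HOMO of partner B to the LUMO of partner A at B3LYP-D3(BJ)/def2-SVP, 6.9 eV.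

One more question remains, and it needs a definition first: by bond order is meant the Wiberg bond order in the IAO basis, by charge the IAO charge, at B3LYP-D3(BJ)/def2-SVP. The old bonds of the two partners stand with C6-C3 with a bond order of 2.64 at the transition state and N8-C4 with a bond order of 1.48. Turning to the two new bonds, C2-C6 has covered 19% of the way to its product bond order, and C4-C3 has covered 22% of the way to its product bond order. On average the two forming bonds stand at 20% of their change in bond order. The blind forecast that the transition state would be early holds: this is an early transition state.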